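We begin at the reactant end of the path, with the open chain on the left of the board and every bond as drawn there: `CC(C)/[CH:5]=[CH:6]/[CH:4]=[CH:7]/COC[CH:2]=[CH2:9]>>CC(C)[C@H:5]1[CH2:9][C@H:2]2COC[C@H:7]2[CH:4]=[CH:6]1`.

The step drawn here, read from left to right, is an intramolecular Diels-Alder reaction.

Let us walk along the chain. C5 carries the isopropyl group and is doubly bonded to C6. C6 is joined to C4, and C4 is doubly bonded to C7. From C7 a methylene group runs to the oxygen, and another methylene group joins the oxygen to C2. C2 is doubly bonded to the terminal carbon C9.

Now we read the right-hand side against the left. Two bonds form, C7-C2 and C5-C9. C4-C6 rises to a double bond. C7-C4 drops to a single bond, C6-C5 drops to a single bond, and C2-C9 drops to a single bond. Going round the new carbocycle, we pass C5, C6, C4, C7, C2, C9 and come back to C5. The drawn product has a six-membered carbocycle bearing the isopropyl group, fused to a five-membered ring that holds the oxygen.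

Two things need fixing on the board as we set off along the path. The level is B3LYP-D3(BJ)/def2-SVP in the gas phase, the energies are given in electronic energy and a barrier is counted from the minimum at the reactant end of the path, unless something else is named. Also, by bond order is meant the Wiberg bond order in the IAO basis.

We put a finger on C7-C2 and C5-C9: 27% of the way along the stretch of the path in which the bonds change, the electronic energy at B3LYP-D3(BJ)/def2-SVP in the gas phase lies 13.8 kcal/mol above the minimum at the reactant end of the path; C7-C2 measures 2.46 Å (bond order 0.13), C5-C9 measures 2.44 Å (0.16).

Where does the transition state lie? The transition state comes at 47% of the stretch of the path in which the bonds change.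

How high is the path at that point? We have a barrier that comes to 17.4 kcal/mol in electronic energy above the minimum at the reactant end of the path at B3LYP-D3(BJ)/def2-SVP in the gas phase. Beside it stands a barrier that comes to 22.2 kcal/mol in electronic energy above the minimum at the reactant end of the path at ωB97M-V/def2-TZVP//B3LYP-D3(BJ)/def2-SVP in the gas phase.

Is this transition state early or late? Early or late is judged here by the bond orders: on average the two forming bonds have come 35% of their way at the transition state (early under 40%, late over 60%), which makes it early; the place on the way, in per cent of the stretch, is a second measure.

Which of the two new bonds has come further there, C5-C9 or C7-C2? At the transition state, C5-C9 and C7-C2 are about equally far along.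

Our finger moves on along C7-C2 and C5-C9: 50% of the way along the stretch of the path in which the bonds change, the electronic energy at B3LYP-D3(BJ)/def2-SVP in the gas phase lies 17.2 kcal/mol above the minimum at the reactant end of the path; C7-C2 measures 2.21 Å (bond order 0.39), C5-C9 measures 2.18 Å (0.44).

The point at 50% of that stretch is not the path's end: its energy stands 55.5 kcal/mol above the minimum at the product end of the path. For the whole step the calculation gives a -38.3 kcal/mol reaction energy in electronic energy between the minima at the two ends of the path at B3LYP-D3(BJ)/def2-SVP in the gas phase.

Do C5-C9 and C7-C2 change together, or one after the other? Along the path C5-C9 and C7-C2 change together.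

We can write the two midpoints side by side on the board. C5-C9 reaches half of its change at 54% of the stretch of the path in which the bonds change, and C7-C2 reaches half of its change at 57% of that stretch.

One line goes under the whole walk. The path has a single stage.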